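`CO[C@@H:9]1[C:4](=O)[CH:6]=[C:2]1O[Si](C)(C)C`

I start with the ring. It has four carbons: C2, C6, C4 and C9. C9 carries a methoxy group and one hydrogen. C4, its neighbour, is the ring carbonyl carbon. C2, the other neighbour of C9, carries the trimethylsilyloxy group and has a double bond to C6, which bears one hydrogen. Now I write the whole change down: `CO[C@@H:9]1[C:4](=O)[CH:6]=[C:2]1O[Si](C)(C)C>>CO/[CH:9]=[C:2](/O[Si](C)(C)C)[CH:6]=[C:4]=O`.

The step drawn here, read from left to right, is an electrocyclic ring opening of a cyclobutenone to a vinylketene.

I read the bonds off both sides. C4-C9 breaks. C4-C6 rises to a double bond, and so does C2-C9. C6-C2 drops to a single bond. The oxygen groups stay where they are.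

The saddle point and the minima on both sides were optimised at B3LYP-D3(BJ)/def2-SVP. Each other level here is a single point on those geometries. I have three questions. How high is the barrier at the geometry's own level? What does each other level do to it? What becomes of the reaction energy?

I fix my terms: what follows is electronic energy at B3LYP-D3(BJ)/def2-SVP in the gas phase wherever nothing else is named, with each barrier counted from the reactant at its lowest located minimum.

I take the shifts now. I begin with a change of basis set alone. Set against B3LYP-D3(BJ)/def2-SVP, B3LYP-D3(BJ)/6-31G(d)//B3LYP-D3(BJ)/def2-SVP moves the barrier, counted from the reactant at its lowest located minimum, by 0.6 kcal/mol, which counts as about the same, both in electronic energy in the gas phase. Next I keep the basis set of the geometry's own level and swap the rest of the method. Set against B3LYP-D3(BJ)/def2-SVP, PBE0-D3(BJ)/def2-SVP//B3LYP-D3(BJ)/def2-SVP raises the barrier, counted from the reactant at its lowest located minimum, by 2.8 kcal/mol, both in electronic energy in the gas phase. Two levels remain, and they share a basis set with each other. Set against B3LYP-D3(BJ)/def2-SVP, M06-2X/6-311+G(d,p)//B3LYP-D3(BJ)/def2-SVP raises the barrier, counted from the reactant at its lowest located minimum, by 2.6 kcal/mol, both in electronic energy in the gas phase. Set against B3LYP-D3(BJ)/def2-SVP, ωB97X-D/6-311+G(d,p)//B3LYP-D3(BJ)/def2-SVP raises the barrier, counted from the reactant at its lowest located minimum, by 3.9 kcal/mol, both in electronic energy in the gas phase.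

Now I turn to the barriers themselves, in that same order. The calculation starts me off with a barrier in electronic energy above the reactant at its lowest located minimum at B3LYP-D3(BJ)/def2-SVP in the gas phase that comes to 35.2 kcal/mol. The basis-set swap leaves me with a barrier in electronic energy above the reactant at its lowest located minimum at B3LYP-D3(BJ)/6-31G(d)//B3LYP-D3(BJ)/def2-SVP in the gas phase that comes to 34.6 kcal/mol. I write down next a barrier in electronic energy above the reactant at its lowest located minimum at PBE0-D3(BJ)/def2-SVP//B3LYP-D3(BJ)/def2-SVP in the gas phase that comes to 38.0 kcal/mol. The third single point yields a barrier in electronic energy above the reactant at its lowest located minimum at M06-2X/6-311+G(d,p)//B3LYP-D3(BJ)/def2-SVP in the gas phase that comes to 37.8 kcal/mol. The last entry on my list is a barrier in electronic energy above the reactant at its lowest located minimum at ωB97X-D/6-311+G(d,p)//B3LYP-D3(BJ)/def2-SVP in the gas phase that comes to 39.1 kcal/mol.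

That leaves the two ends of the step, the open chain set against the ring. I begin again at the geometry's own level, with a reaction energy in electronic energy between the separate, relaxed molecules of the two sides at B3LYP-D3(BJ)/def2-SVP in the gas phase that comes to 3.7 kcal/mol. Then I note a reaction energy in electronic energy between the separate, relaxed molecules of the two sides at B3LYP-D3(BJ)/6-31G(d)//B3LYP-D3(BJ)/def2-SVP in the gas phase that comes to 4.6 kcal/mol. Beneath that I put a reaction energy in electronic energy between the separate, relaxed molecules of the two sides at PBE0-D3(BJ)/def2-SVP//B3LYP-D3(BJ)/def2-SVP in the gas phase that comes to 8.5 kcal/mol. The next line carries a reaction energy in electronic energy between the separate, relaxed molecules of the two sides at M06-2X/6-311+G(d,p)//B3LYP-D3(BJ)/def2-SVP in the gas phase that comes to 4.1 kcal/mol. I close the list with a reaction energy in electronic energy between the separate, relaxed molecules of the two sides at ωB97X-D/6-311+G(d,p)//B3LYP-D3(BJ)/def2-SVP in the gas phase that comes to 7.3 kcal/mol.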